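The bonds to account for in `Cl[Si:3]Cl.CC(C)(C)[SiH:7](C)C>>CC(C)(C)[Si:7](C)(C)[SiH:3](Cl)Cl` are three: Si3-Si7 forms, Si3-H7 forms, Si7-H7 breaks. The step drawn here, read from left to right, is an insertion of a silylene into the Si-H bond of a hydrosilane.

I take the left side now. One partner is `Cl[Si:3]Cl`. Si3 carries two chlorine atoms and nothing else, so it has two bonds as drawn. The other partner is `CC(C)(C)[SiH:7](C)C`. Si7 carries a tert-butyl group, two methyl groups and H7, so it has four bonds as drawn.

Now the right side, `CC(C)(C)[Si:7](C)(C)[SiH:3](Cl)Cl`. Two partners go in and one molecule comes out. Si3 has four bonds here: two to chlorine, one to Si7, one to the former H7. Si7 has four bonds here too: three to carbon, one to Si3. So Si3 goes from two bonds to four. Si7 stays at four, trading H7 for Si3. H7 is the one hydrogen that changes its silicon. The hydrogens of the methyl groups stay where they are. The tert-butyl group stays on Si7. Both chlorine atoms stay on Si3. The molecule on the right holds a silicon-silicon bond that neither partner has. I count one new silicon-silicon bond, one new silicon-hydrogen bond and one silicon-hydrogen bond broken.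

The drawing shows connections alone. Energies come from the calculation. I fix the terms now. Unless something else is named, an energy here is an electronic energy at B3LYP-D3(BJ)/def2-SVP in the gas phase and a barrier is counted from the complex of the two partners. The charges are IAO charges and the bond orders are of Wiberg's kind, in the IAO basis.

I follow three bonds along the path: Si3-Si7, Si3-H7, Si7-H7. 27% of the way along the stretch of the path in which the bonds change, the electronic energy at B3LYP-D3(BJ)/def2-SVP in the gas phase lies 18.2 kcal/mol above the complex of the two partners; Si3-Si7 measures 2.69 Å (bond order 0.27), Si3-H7 measures 1.77 Å (0.40), Si7-H7 measures 1.58 Å (0.54).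

Where does the transition state lie? The transition state lies at 54% of the stretch of the path in which the bonds change. And how do the bond changes place it? Judged by how far the bond changes have come at the transition state, 53% on average (under 40% early, over 60% late), the transition state is central; the per cent of the stretch says where it lies on the way, which is another measure.

How high does the path climb to reach it? The calculation gives a barrier of 23.4 kcal/mol in electronic energy above the complex of the two partners at B3LYP-D3(BJ)/def2-SVP in the gas phase. Beside it stands a barrier of 18.7 kcal/mol in electronic energy above the complex of the two partners at ωB97M-V/def2-TZVP//B3LYP-D3(BJ)/def2-SVP in the gas phase.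

I go on along the path. I read Si3-Si7, Si3-H7 and Si7-H7 again. 97% of the way along the stretch of the path in which the bonds change, the electronic energy at B3LYP-D3(BJ)/def2-SVP in the gas phase lies 8.0 kcal/mol above the complex of the two partners; Si3-Si7 measures 2.34 Å (bond order 0.84), Si3-H7 measures 1.53 Å (0.86), Si7-H7 measures 2.38 Å (0.04).

At 97% of that stretch the path is not yet at its end: the energy there lies 32.6 kcal/mol above the minimum at the product end of the path. In the calculation the step has a reaction energy of -24.6 kcal/mol in electronic energy between the minima at the two ends of the path at B3LYP-D3(BJ)/def2-SVP in the gas phase.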